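`C[C:1](C)=[N:2][C-:6]=[NH2+].[CH4:3]`

Notes to self on the bonds at stake: C6-H3 forms, C1-C3 forms, C3-H3 breaks. The whole reaction is `C[C:1](C)=[N:2][C-:6]=[NH2+].[CH4:3]>>C[C:1](C)(/[N:2]=[CH:6]/N)[CH3:3]`.

The larger partner is `C[C:1](C)=[N:2][C-:6]=[NH2+]`. In the drawing C6 carries a formal negative charge and sits between N2 and the terminal nitrogen, which carries the formal positive charge. C1 bears two methyl groups and is drawn with a double bond to N2. The other partner is methane, `[CH4:3]`, which gives up H3 and hands over the remaining methyl carbon C3. The product is `C[C:1](C)(/[N:2]=[CH:6]/N)[CH3:3]`. There C1 holds three methyl groups, one of them built on C3, and C6 holds the former H3. C1-N2 drops to a single bond, as does the bond from C6 to the terminal nitrogen, and the double bond is drawn between N2 and C6.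

Counting round the reacting atoms gives C1, N2, C6, H3, C3, so the transition state is a ring of five atoms. Methane is added across the two ends C1 and C6 of a three-atom unit.

Questions for the walk along the path. Where does the transition state lie? Does H3 let go of C3 while it is being taken up by C6, or are these separate events? How high is the top? And where do the three bonds stand near the product end?

Bookkeeping before any number. For the bonds, by bond order is meant the Wiberg bond order in the IAO basis, by charge the IAO charge. For the energies, unless something else is named, an energy here is an electronic energy at B3LYP-D3(BJ)/def2-SVP in the gas phase, and a barrier is counted from the complex of the two partners.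

Location of the top comes next: the transition state lies at 46% of the stretch of the path in which the bonds change. The calculation gives a barrier of 37.3 kcal/mol in electronic energy above the complex of the two partners at B3LYP-D3(BJ)/def2-SVP in the gas phase. A single point on the same geometry gives a barrier of 40.5 kcal/mol in electronic energy above the complex of the two partners at ωB97M-V/def2-TZVP//B3LYP-D3(BJ)/def2-SVP in the gas phase.

Now the hydrogen. H3 sits between two carbons, C3 and C6, and the thing to check is how it is shared between them just past the top, with the distance from C3 to C1 read alongside. The calculation finds that 51% into the stretch of the path in which the bonds change, the electronic energy at B3LYP-D3(BJ)/def2-SVP in the gas phase stands at 35.7 kcal/mol above the complex of the two partners; C6-H3 is 1.23 Å long (bond order 0.66), C1-C3 is 2.47 Å long (0.43), C3-H3 is 1.61 Å long (0.28).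

That point is a single snapshot. The question about the two bonds to H3 covers the whole path, and on that the calculation finds that along the path C6-H3 and C3-H3 change together.

What remains to look at is the methyl carbon C3, now facing C1 across the ring, and the energy that goes with that arrangement. So I move to the product end of the stretch and read the same three bonds again, paying attention to the distance between C1 and C3 and to what is left between C3 and H3. According to the calculation, 96% into the stretch of the path in which the bonds change, the electronic energy at B3LYP-D3(BJ)/def2-SVP in the gas phase stands at 0.3 kcal/mol above the complex of the two partners; C6-H3 is 1.09 Å long (bond order 0.89), C1-C3 is 2.02 Å long (0.85), C3-H3 is 2.10 Å long (0.02).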